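Read the two drawings first: `O=[C:5]1[NH:2][CH2:8][C@@H:9]1O` for the hydroxy member and `C[C@H:9]1[CH2:8][NH:2][C:5]1=O` for the methyl member. Each is a four-membered ring of C5, N2, C8 and C9. C5 bears the carbonyl oxygen, N2 bears one hydrogen, C8 bears two hydrogens, and C9 bears one hydrogen and the group that differs. What has to be known about that group is where it stands relative to the bonds that change. C9-C5 breaks, C8-N2 breaks, and the ring comes apart into `[NH:2]=[C:5]=O` and an alkene fragment, `[CH2:8]=[CH:9]O` from the hydroxy member and `[CH2:8]=[CH:9]C` from the methyl member. C9-C8 rises to a double bond, and N2-C5 rises to a double bond. So the group stands directly on a reacting atom.

What could one group on C9 do to a barrier? The forecaster reasoned that the two bonds would break with charge separation, leaving C9 with partial positive character at the transition state. It reasoned that a group able to donate a lone pair into that emptying orbital would lower the barrier. It thought the hydroxy oxygen a better donor than the methyl group. It expected the inductive pull of the hydroxy group and a contact with the carbonyl oxygen in the reactant to work against this, and it judged that these should not cancel the advantage. The forecaster concluded that the hydroxy member would have the lower barrier and guessed a gap between the two.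

The level is ωB97M-V/def2-TZVP//B3LYP-D3(BJ)/def2-SVP in the gas phase and the energies are given in electronic energy, unless something else is named; a barrier is counted from the minimum at the reactant end of the path. On the order of the two barriers, the blind forecast that the hydroxy member would have the lower barrier holds: the barrier in electronic energy above the minimum at the reactant end of the path at ωB97M-V/def2-TZVP//B3LYP-D3(BJ)/def2-SVP in the gas phase for the hydroxy member, 52.4 kcal/mol, is lower than that for the methyl member, 55.7 kcal/mol. The blind forecast of 2.0 kcal/mol for the gap by which the hydroxy member would lie below the other, both barriers taken in electronic energy above the minimum at the reactant end of the path at ωB97M-V/def2-TZVP//B3LYP-D3(BJ)/def2-SVP in the gas phase, came out 1.3 kcal/mol too small, which counts as a hit. In the calculation, the barrier in electronic energy above the minimum at the reactant end of the path at ωB97M-V/def2-TZVP//B3LYP-D3(BJ)/def2-SVP in the gas phase of the hydroxy member lies 3.3 kcal/mol below that of the methyl member.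

What has to be known now is how each saddle point is built. By bond order is meant the Wiberg bond order in the IAO basis, at B3LYP-D3(BJ)/def2-SVP. The group stands on C9. The bond to ask about next is C9-C5. How far has it come at each saddle point? The share of its change in bond order that C9-C5 has made at the transition state of the methyl member, 50%, is larger than that at the transition state of the hydroxy member, 37%. And how long is it? In the optimised structures, C9-C5 at the transition state of the hydroxy member, 1.75 Å, is shorter than that bond at the transition state of the methyl member, 1.88 Å.

C8 is bonded to C9, and C8-N2 breaks in the same step. How far has this bond come? The share of its change in bond order that C8-N2 has made at the transition state of the methyl member, 76%, and that at the transition state of the hydroxy member, 73%, are about the same. And its length? In the computed structures, C8-N2 at the transition state of the hydroxy member, 2.26 Å, is longer than that bond at the transition state of the methyl member, 2.21 Å.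

Which of the two bonds has made the greater share of its change inside each member? At the transition state of the hydroxy member, C9-C5 is less advanced than C8-N2, and at the transition state of the methyl member, C8-N2 is further along than C9-C5. Where does each saddle point stand between the two ends of the path? The transition state of the hydroxy member is central, and the transition state of the methyl member is late.

One question remains about the far end of the path, where each step finishes. At that end, the reaction energy in electronic energy between the minima at the two ends of the path at ωB97M-V/def2-TZVP//B3LYP-D3(BJ)/def2-SVP in the gas phase for the hydroxy member, 4.6 kcal/mol, is lower than that for the methyl member, 9.3 kcal/mol.

Does the C9-C5 distance at the transition state go along with the barrier in this pair?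

In this pair the lower barrier in electronic energy above the minimum at the reactant end of the path at ωB97M-V/def2-TZVP//B3LYP-D3(BJ)/def2-SVP in the gas phase goes with the shorter C9-C5 distance at the transition state.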